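`[C-:6]#[O+:2].C[NH:1][C:3](=O)C=O`

Let us draw the ring on the board: three atoms, N1, C3 and C6, and every bond that is made or lost in this reaction runs along one of its edges. The two partners are carbon monoxide, `[C-:6]#[O+:2]`, and the amide `C[NH:1][C:3](=O)C=O`. In the amide, N1 carries a methyl group and a hydrogen, and it is bonded to the carbonyl carbon C3, which in turn holds the aldehyde group. The product is `C[NH:1][C:6](=[O:2])[C:3](=O)C=O`. We read the difference off the drawings. C6 now stands between N1 and C3. So C6-C3 forms, N1-C6 forms, and N1-C3 breaks. One carbon atom has slipped into the amide bond, and it brings its oxygen O2 along as a new carbonyl group.

What do we want to know? We have three questions for the board. Do the two new bonds at C6 close in the same stride, or does one go and the other come after? Where along the way does the transition state lie? And how high is the climb?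

We need a convention for how far a bond has come: by bond order is meant the Wiberg bond order in the IAO basis, by charge the IAO charge. We also need one for the energies: barriers are counted from the complex of the two partners; unless something else is named they are given in electronic energy, in the gas phase, at B3LYP-D3(BJ)/def2-SVP.

Now we walk the path from the reactant end. We look at the triangle and ask how each of its three edges stands. In the calculation, at 25% of the stretch of the path in which the bonds change the electronic energy at B3LYP-D3(BJ)/def2-SVP in the gas phase is 48.3 kcal/mol above the complex of the two partners, with C6-C3 at 1.77 Å (bond order 0.49), N1-C6 at 2.06 Å (0.29), N1-C3 at 1.50 Å (0.87).

That gives us three edges to hold against one another, and the question of sequence for the two new bonds is on the table. As for those two, along the path N1-C6 lags behind C6-C3. On the overall shape, the path runs in two stages through a single transition state, with no minimum between them.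

Next, the top of the hill. Where is it? The computed profile says that the transition state lies at 37% of the stretch of the path in which the bonds change.

How high is it there? For the path itself we have a barrier of 56.6 kcal/mol in electronic energy above the complex of the two partners at B3LYP-D3(BJ)/def2-SVP in the gas phase. A single-point energy on the same geometries yields a barrier of 61.8 kcal/mol in electronic energy above the complex of the two partners at ωB97M-V/def2-TZVP//B3LYP-D3(BJ)/def2-SVP in the gas phase.

Past the top, we keep our eyes on the same triangle. What we look at next is the old amide edge, N1-C3, and the edge from N1 to the incoming carbon, N1-C6. Is the triangle still a triangle on the product side, or has it opened into the chain that we drew for the product? And what has become of the energy? On the way to the product, at 75% of the stretch of the path in which the bonds change the electronic energy at B3LYP-D3(BJ)/def2-SVP in the gas phase is 27.5 kcal/mol above the complex of the two partners, with C6-C3 at 1.52 Å (bond order 0.89), N1-C6 at 1.43 Å (0.95), N1-C3 at 2.22 Å (0.14).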